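The azide `N#CC[N:2]=[N+:6]=[N-:1]` carries a cyanomethyl group on N2, the nitrogen at one end of its three-nitrogen chain; N6 stands in the middle with a formal positive charge, and N1 stands at the open end with a formal negative charge. The alkene `[CH2:8]=[C:9](C)OCC` has two unlike ends: C9 bears an ethoxy group through its oxygen and also a methyl group, whereas C8 is a methylene end with two hydrogens. The reaction as drawn is `N#CC[N:2]=[N+:6]=[N-:1].CCO[C:9](C)=[CH2:8]>>CCO[C@@:9]1(C)[N:2](CC#N)[N:6]=[N:1][CH2:8]1`. Reading across the arrow, N2 ends up on C9, the carbon with the ethoxy and methyl groups, and N1 ends up on C8, the methylene carbon. The nitrogen with the cyanomethyl group thus meets the carbon with two substituents, and the open nitrogen meets the methylene end. N2-C9 forms and N1-C8 forms, in the same step. N2-N6 drops to a single bond, and C9-C8 drops to a single bond. No bond breaks outright: the cyano group, the methylene link to it, and the ethoxy and methyl groups stand unchanged from left to right. The product `CCO[C@:9]1(C)[CH2:8][N:1]=[N:6][N:2]1CC#N` is a ring of five atoms, with C9, N2, N6, N1 and C8 in that sequence around it. As drawn, its double bond lies between N6 and N1, and the formal charges of the azide are gone. N2 now has three single bonds: to N6, to C9 and to the cyanomethyl carbon. C9 has four different substituents, namely the ethoxy oxygen, the methyl group, N2 and C8, so it is a stereocentre. C8 is now a ring methylene group between N1 and C9. In the calculated transition state, the reacting atoms form a ring of five atoms. Each number in a solvent rests on single points at the gas-phase geometries, in electronic energy at B3LYP-D3(BJ)/def2-SVP, and is set against the gas phase; the barrier is counted from the complex of the two partners; up to 0.5 kcal/mol counts as about the same. The calculation gives a barrier of 19.2 kcal/mol in the gas phase for this step. Acetonitrile lowers the barrier by 0.4 kcal/mol in the conductor-like model and lowers it by 1.6 kcal/mol in SMD: the first counts as about the same as in the gas phase. Toluene lowers the barrier by 0.1 kcal/mol in the conductor-like model and lowers it by 1.8 kcal/mol in SMD: the first counts as about the same as in the gas phase. Acetonitrile and toluene leave the barrier about where the other does, 0.3 kcal/mol apart, both in the conductor-like model. The charges are IAO charges. The labelled atoms are N2, N6 and N1 of the azide chain and C9 and C8 of the alkene, and at them N2-C9 and N1-C8 form and N2-N6 and C9-C8 drop to single bonds. At the transition state the labelled atoms bear 0.19 e less charge, signs aside, than at the reactant end of the path. Of every 100 steps computed alike whose labelled atoms bear over 0.10 e less charge, signs aside, at the transition state, acetonitrile in the conductor-like model lowers the barrier in 31, leaves it about the same in 36 and raises it in 33: this step is one of the 36 with about the same barrier; in SMD acetonitrile lowers this step's barrier.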